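`C[C:5]1=[C:9](N)C[N:4](C)[C:2]1=[O:8]`

A: Begin with the ring of reacting atoms at the saddle point. It has four members: N4, C2, C5 and C9. The reactant is `C[C:5]1=[C:9](N)C[N:4](C)[C:2]1=[O:8]`, a lactam whose nitrogen N4 is bonded to the carbonyl carbon C2. C2 is bonded to C5, and C5 carries a methyl group and a double bond to C9.

B: And C9 bears the amino group. What becomes of N4?

A: N4-C2 breaks and N4-C9 forms. The nitrogen leaves the carbonyl carbon and attaches to the amino-bearing carbon. The methylene group between N4 and C9 stays where it is, so a three-membered ring closes in `C[C:5](=[C:2]=[O:8])[C:9]1(N)C[N:4]1C`.

B: Then C2 is left with C5 and O8 alone. How are those bonds drawn in the product?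

A: C9-C5 drops to a single bond, and C2-C5 rises to a double bond. That leaves a ketene unit running from C5 through C2 to O8, attached to the new small ring.

B: So a five-membered ring opens and a three-membered one appears in its place. How high is the barrier, and how much does that number move when the level is changed?

A: The convention comes before any energy: the level is B3LYP-D3(BJ)/def2-SVP in the gas phase and the energies are given in electronic energy, unless something else is named; a barrier is counted from the minimum at the reactant end of the path. All geometries stem from that one optimisation, and each further level is a single point on them.

B: Give me the four barriers side by side.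

A: In the calculation, on the geometries optimised at B3LYP-D3(BJ)/def2-SVP, the saddle point's and those of the minima on both sides, the barrier in electronic energy above the minimum at the reactant end of the path in the gas phase comes to 74.6 kcal/mol at B3LYP-D3(BJ)/def2-SVP, 74.9 kcal/mol at B3LYP/def2-SVP, 74.2 kcal/mol at M06-2X/def2-TZVP and 73.9 kcal/mol at ωB97M-V/def2-TZVP.

B: Take the shifts one at a time. What happens when the dispersion term is left away and the basis set is kept?

A: For that change, going from B3LYP-D3(BJ)/def2-SVP to B3LYP/def2-SVP//B3LYP-D3(BJ)/def2-SVP, in electronic energy in the gas phase, moves the barrier, counted from the minimum at the reactant end of the path, by 0.2 kcal/mol, which counts as about the same.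

B: Next, the two levels with the other basis set.

A: For one of them, going from B3LYP-D3(BJ)/def2-SVP to M06-2X/def2-TZVP//B3LYP-D3(BJ)/def2-SVP, in electronic energy in the gas phase, moves the barrier, counted from the minimum at the reactant end of the path, by 0.5 kcal/mol, which counts as about the same. For the other, going from B3LYP-D3(BJ)/def2-SVP to ωB97M-V/def2-TZVP//B3LYP-D3(BJ)/def2-SVP, in electronic energy in the gas phase, moves the barrier, counted from the minimum at the reactant end of the path, by 0.7 kcal/mol, which counts as about the same.

B: And where does the product end lie against the reactant end?

A: The optimisation level yields a reaction energy of 62.4 kcal/mol in electronic energy between the minima at the two ends of the path at B3LYP-D3(BJ)/def2-SVP in the gas phase. The single point with the same basis set has a reaction energy of 62.3 kcal/mol in electronic energy between the minima at the two ends of the path at B3LYP/def2-SVP//B3LYP-D3(BJ)/def2-SVP in the gas phase.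

B: And the remaining two?

A: One returns a reaction energy of 56.4 kcal/mol in electronic energy between the minima at the two ends of the path at M06-2X/def2-TZVP//B3LYP-D3(BJ)/def2-SVP in the gas phase. The other comes out with a reaction energy of 58.2 kcal/mol in electronic energy between the minima at the two ends of the path at ωB97M-V/def2-TZVP//B3LYP-D3(BJ)/def2-SVP in the gas phase.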